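`C[CH:8]([OH:1])[NH:5][CH:6]=O`

The forecaster thought at once of a four-membered ring, since O1, C8, N5 and C6 are the atoms that must change partners. The starting molecule is `CC(O)NC=O`, drawn with labels as `C[CH:8]([OH:1])[NH:5][CH:6]=O`. O1 is the hydroxyl oxygen on C8, N5 joins C8 to the formyl carbon C6, and the products are `[H]/N=C/C` and `O=CO`.

Which bonds change can be read off the drawing. C6-O1 forms. N5-C6 breaks, and C8-O1 breaks in the same step. No hydrogen changes its partner.

How high would the barrier be? The forecaster reasoned that a ring of four atoms would force poor orbital overlap and would be the main source of the cost. It reasoned that cutting the formyl group from the nitrogen would be costly as well. Some help was expected from the lone pair on nitrogen pushing the oxygen out, and the forecaster thought that the carbonyl oxygen would make the formyl carbon attractive to the incoming oxygen. Weighing these, the forecaster expected a high barrier for an uncatalysed rearrangement of this kind.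

How long would the changing bonds be at the saddle point? The forecaster reasoned that the new carbon-oxygen bond should still be long, since the oxygen would bind only in part to a carbon that would be giving up its nitrogen. The bond from nitrogen to the formyl carbon was expected to be considerably stretched from its length in the amide.

Where on the path would the saddle point lie? The forecaster judged that forming and breaking would be roughly in balance, and it reasoned that the imine would still be incomplete there. Its guess was a central transition state.

Now the geometry. The calculation starts with N5-C6 measuring 1.35 Å at the reactant end of the path and C8-O1 measuring 1.39 Å. At the saddle point it gives C6-O1 at 1.70 Å and N5-C6 at 1.66 Å and C8-O1 at 2.00 Å at the transition state.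

How far has each bond changed? For what follows, the bond orders are of Wiberg's kind, in the IAO basis and the charges are IAO charges, at B3LYP-D3(BJ)/def2-SVP. By the calculation, C6-O1 stands at 51% of its change in bond order at the transition state, and N5-C6 stands at 49% of its change in bond order. For the hemiaminal bond, C8-O1 stands at 68% of its change in bond order. Over the whole set, on average the three forming and breaking bonds stand at 56% of their change in bond order. The calculation also finds that along the path the bonds change in one stage.

What does the climb cost? For the energies, the level is ωB97M-V/def2-TZVP//B3LYP-D3(BJ)/def2-SVP in the gas phase and the energies are given in electronic energy, unless something else is named; a barrier is counted from the minimum at the reactant end of the path. The calculation gives a barrier of 65.5 kcal/mol in electronic energy above the minimum at the reactant end of the path at ωB97M-V/def2-TZVP//B3LYP-D3(BJ)/def2-SVP in the gas phase. Across the methods, the same saddle point gives a barrier in electronic energy above the minimum at the reactant end of the path in the gas phase of 65.4 kcal/mol at B3LYP-D3(BJ)/def2-SVP, 69.0 kcal/mol at M06-2X/def2-TZVP and 65.5 kcal/mol at ωB97M-V/def2-TZVP. The products come out with a reaction energy of 14.4 kcal/mol in electronic energy between the minima at the two ends of the path at ωB97M-V/def2-TZVP//B3LYP-D3(BJ)/def2-SVP in the gas phase.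

The verdicts come item by item. On the barrier, the blind forecast of 44.0 kcal/mol for the barrier in electronic energy above the minimum at the reactant end of the path at ωB97M-V/def2-TZVP//B3LYP-D3(BJ)/def2-SVP in the gas phase came out 21.5 kcal/mol too low. On the new bond, the blind forecast of 1.95 Å for C6-O1 at the transition state came out 0.25 Å too long. On the amide bond, the forecast of 1.75 Å for N5-C6 came out 0.09 Å too long, which counts as a hit. On the place of the saddle point, the blind forecast that the transition state would be central holds: the saddle point is central.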